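`Clc1cccc([C:5]([S:2][CH2:9][CH:3]=[CH2:4])=[CH2:6])c1`

Two bonds carry this step: C6-C4 forms and S2-C9 breaks. What else has to change for the valences to close? In the reactant `Clc1cccc([C:5]([S:2][CH2:9][CH:3]=[CH2:4])=[CH2:6])c1` sulfur S2 links the vinyl carbon C5 to the allyl methylene C9. C5 bears the chlorophenyl ring and a double bond to C6. Reading on to the product `Clc1cccc([C:5](=[S:2])[CH2:6][CH2:4][CH:3]=[CH2:9])c1`, C5-S2 rises to a double bond and C9-C3 rises to a double bond, while C6-C5 drops to a single bond and C3-C4 drops to a single bond. The allyl group has turned end for end, and the chlorophenyl ring takes no part in the bond changes.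

What shape does the saddle point take? The reacting atoms S2, C9, C3, C4, C6 and C5 form a ring of six atoms there, a chair. The saddle point and the minima on both sides of it were optimised at B3LYP-D3(BJ)/def2-SVP in the gas phase; every other level enters as a single point on those geometries.

A sceptic then asks what a barrier for this step is worth when only one level has spoken. How high is it at the level of the geometries? What do the other levels give for the same structures? Before any energy, the convention must be fixed: what follows is electronic energy at B3LYP-D3(BJ)/def2-SVP in the gas phase wherever nothing else is named, with each barrier counted from the reactant at its lowest located minimum.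

For the height of the saddle point, the barrier in electronic energy above the reactant at its lowest located minimum in the gas phase, always with the saddle point and the minima on both sides as optimised at B3LYP-D3(BJ)/def2-SVP, comes to 19.0 kcal/mol at B3LYP-D3(BJ)/def2-SVP, 18.5 kcal/mol at B3LYP-D3(BJ)/6-31G(d), 20.8 kcal/mol at B3LYP-D3(BJ)/def2-TZVP, 23.0 kcal/mol at M06-2X/6-311+G(d,p) and 26.1 kcal/mol at ωB97X-D/def2-TZVP.

Where does the product lie against the reactant? The optimisation level yields a reaction energy in electronic energy between the separate, relaxed molecules of the two sides at B3LYP-D3(BJ)/def2-SVP in the gas phase that comes to -4.7 kcal/mol. Next comes a reaction energy in electronic energy between the separate, relaxed molecules of the two sides at B3LYP-D3(BJ)/6-31G(d)//B3LYP-D3(BJ)/def2-SVP in the gas phase that comes to -5.1 kcal/mol. The third level in the series returns a reaction energy in electronic energy between the separate, relaxed molecules of the two sides at B3LYP-D3(BJ)/def2-TZVP//B3LYP-D3(BJ)/def2-SVP in the gas phase that comes to -2.0 kcal/mol. Then there is a reaction energy in electronic energy between the separate, relaxed molecules of the two sides at M06-2X/6-311+G(d,p)//B3LYP-D3(BJ)/def2-SVP in the gas phase that comes to -2.8 kcal/mol. The fifth entry is a reaction energy in electronic energy between the separate, relaxed molecules of the two sides at ωB97X-D/def2-TZVP//B3LYP-D3(BJ)/def2-SVP in the gas phase that comes to -2.9 kcal/mol.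

How large is each shift of the barrier against the level of the geometries? Taken in the same order of levels, going from B3LYP-D3(BJ)/def2-SVP to B3LYP-D3(BJ)/6-31G(d)//B3LYP-D3(BJ)/def2-SVP, in electronic energy in the gas phase, moves the barrier, counted from the reactant at its lowest located minimum, by 0.5 kcal/mol, which counts as about the same. Going from B3LYP-D3(BJ)/def2-SVP to B3LYP-D3(BJ)/def2-TZVP//B3LYP-D3(BJ)/def2-SVP, in electronic energy in the gas phase, raises the barrier, counted from the reactant at its lowest located minimum, by 1.8 kcal/mol. Going from B3LYP-D3(BJ)/def2-SVP to M06-2X/6-311+G(d,p)//B3LYP-D3(BJ)/def2-SVP, in electronic energy in the gas phase, raises the barrier, counted from the reactant at its lowest located minimum, by 4.0 kcal/mol. Going from B3LYP-D3(BJ)/def2-SVP to ωB97X-D/def2-TZVP//B3LYP-D3(BJ)/def2-SVP, in electronic energy in the gas phase, raises the barrier, counted from the reactant at its lowest located minimum, by 7.1 kcal/mol.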